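Let us put the step on the board and begin with the bonds. In `[F:6][C:2][F:8].CC[C:3]#[C:9]c1ccc(F)cc1>>CC[C:3]1=[C:9](c2ccc(F)cc2)[C@@:2]1([F:6])[F:8]` two bonds have to be made, C2-C3 and C2-C9, and the drawing has none to break. The step drawn here, read from left to right, is an addition of a singlet carbene to an alkyne (a cyclopropene forms).

We take the left side of the board. C2 is the carbene carbon, and the only atoms on it are F6 and F8. In the other molecule C3 and C9 are joined by a triple bond. C3 carries an ethyl group, and C9 carries a benzene ring with a fluorine para to C9. That ring fluorine has no label, and the drawing changes no bond to it.

Now we take the right side. The two molecules on the left have become one, and every atom is still there. The product holds a three-membered ring made of carbon atoms. In that product C2 is bonded to both C3 and C9 and still carries F6 and F8, while C3-C9 is drawn as a double bond. The ethyl group stays on C3, and the benzene ring stays on C9. Both new bonds therefore end on the one atom C2, and they start from the two ends of a single triple bond.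

So much can be drawn by hand. For the path itself we turn to the calculation, and we walk it from the reactant end to the product end. We need two conventions on the board: unless something else is named, an energy here is an electronic energy at B3LYP-D3(BJ)/def2-SVP in the gas phase, and a barrier is counted from the complex of the two partners. Also, bond orders are Wiberg bond orders in the IAO basis.

Our eyes go to C2 and to its two partners in the new bonds, C3 and C9. At 2% of the stretch of the path in which the bonds change the electronic energy at B3LYP-D3(BJ)/def2-SVP in the gas phase is 2.5 kcal/mol above the complex of the two partners, with C2-C3 at 2.79 Å (bond order 0.07), C2-C9 at 2.62 Å (0.08).

Where does the transition state lie? The transition state comes at 41% of the stretch of the path in which the bonds change.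

How high is that saddle point? The climb comes out as a 6.8 kcal/mol barrier in electronic energy above the complex of the two partners at B3LYP-D3(BJ)/def2-SVP in the gas phase. Right beside it stands an 11.1 kcal/mol barrier in electronic energy above the complex of the two partners at ωB97M-V/def2-TZVP//B3LYP-D3(BJ)/def2-SVP in the gas phase.

How far have the bond changes come at that transition state? Judged by how far the bond changes have come at the transition state, 31% on average (under 40% early, over 60% late), the transition state is early; the per cent of the stretch says where it lies on the way, which is another measure.

Along the path the bonds change in one stage.

We go back to C2 and look once more at C3 and C9. At 49% of the stretch of the path in which the bonds change the electronic energy at B3LYP-D3(BJ)/def2-SVP in the gas phase is 5.9 kcal/mol above the complex of the two partners, with C2-C3 at 2.41 Å (bond order 0.39), C2-C9 at 1.87 Å (0.52).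

At 49% of that stretch the path is not yet at its end: the energy there lies 57.3 kcal/mol above the minimum at the product end of the path. The calculation gives a reaction energy of -51.4 kcal/mol in electronic energy between the minima at the two ends of the path at B3LYP-D3(BJ)/def2-SVP in the gas phase.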